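In `C[N:5]=[N+:6]=[N-:1].CC(=O)OC[C:4]#[C:7]C>>CC(=O)OC[c:4]1[n:1][n:6][n:5](C)[c:7]1C` two new bonds have to be made: N5-C7 joins the nitrogen bearing the methyl group to the alkyne carbon bearing a methyl group, and N1-C4 joins the terminal nitrogen to the alkyne carbon that carries the methylene of the ester group. As drawn, nothing has to break outright: N5-N6, N6-N1 and C7-C4 all stay as links of the new ring, which counts five atoms in the product.

As drawn, from left to right, this step is a 1,3-dipolar cycloaddition of an azide to an alkyne.

Where does the geometry come from? The saddle point and the minima on both sides were optimised at B3LYP-D3(BJ)/def2-SVP, and every other level here is a single point on those geometries. At the saddle point the reacting atoms N5, N6, N1, C4 and C7 form a ring of five atoms.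

How high is the barrier at the geometry's own level? The setting, unless another is named: electronic energy, B3LYP-D3(BJ)/def2-SVP, the gas phase, with a barrier measured from the separated molecules. The calculation gives a barrier of 13.7 kcal/mol in electronic energy above the separated molecules at B3LYP-D3(BJ)/def2-SVP in the gas phase.

What do the single points give for the same saddle point? The series opens with a barrier of 19.9 kcal/mol in electronic energy above the separated molecules at B3LYP/def2-SVP//B3LYP-D3(BJ)/def2-SVP in the gas phase. With another basis set comes a barrier of 19.0 kcal/mol in electronic energy above the separated molecules at B3LYP/6-31G(d)//B3LYP-D3(BJ)/def2-SVP in the gas phase. The next name in the series brings a barrier of 16.8 kcal/mol in electronic energy above the separated molecules at PBE0-D3(BJ)/def2-TZVP//B3LYP-D3(BJ)/def2-SVP in the gas phase. The series closes with a barrier of 19.0 kcal/mol in electronic energy above the separated molecules at ωB97X-D/6-311+G(d,p)//B3LYP-D3(BJ)/def2-SVP in the gas phase.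

And the energy of the whole step, from the two starting molecules to the product? The geometry's own level yields a -78.3 kcal/mol reaction energy in electronic energy between the separate, relaxed molecules of the two sides at B3LYP-D3(BJ)/def2-SVP in the gas phase. The single points come to a -71.0 kcal/mol reaction energy in electronic energy between the separate, relaxed molecules of the two sides at B3LYP/def2-SVP//B3LYP-D3(BJ)/def2-SVP in the gas phase and a -71.8 kcal/mol reaction energy in electronic energy between the separate, relaxed molecules of the two sides at B3LYP/6-31G(d)//B3LYP-D3(BJ)/def2-SVP in the gas phase. The series ends with a -80.3 kcal/mol reaction energy in electronic energy between the separate, relaxed molecules of the two sides at PBE0-D3(BJ)/def2-TZVP//B3LYP-D3(BJ)/def2-SVP in the gas phase and a -79.6 kcal/mol reaction energy in electronic energy between the separate, relaxed molecules of the two sides at ωB97X-D/6-311+G(d,p)//B3LYP-D3(BJ)/def2-SVP in the gas phase.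

What is the shift in the barrier at each level, set beside the geometry's own? Start with the dispersion term: at B3LYP-D3(BJ)/def2-SVP, in electronic energy, the D3(BJ) dispersion term lowers the barrier, counted from the separated molecules, by 6.2 kcal/mol. Next in the series, set against B3LYP-D3(BJ)/def2-SVP, B3LYP/6-31G(d)//B3LYP-D3(BJ)/def2-SVP raises the barrier, counted from the separated molecules, by 5.3 kcal/mol; both barriers are in electronic energy in the gas phase. After that, set against B3LYP-D3(BJ)/def2-SVP, PBE0-D3(BJ)/def2-TZVP//B3LYP-D3(BJ)/def2-SVP raises the barrier, counted from the separated molecules, by 3.1 kcal/mol; both barriers are in electronic energy in the gas phase. Lastly, set against B3LYP-D3(BJ)/def2-SVP, ωB97X-D/6-311+G(d,p)//B3LYP-D3(BJ)/def2-SVP raises the barrier, counted from the separated molecules, by 5.3 kcal/mol; both barriers are in electronic energy in the gas phase.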